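In the azimine `C/[N:4]=[N+:9](\C)[N-:3]C(=O)C(F)(F)F`, N3 at one end of the three-nitrogen chain carries the formal negative charge and a trifluoroacetyl group, bound through its carbonyl carbon. N9, the central nitrogen, carries the formal positive charge and a methyl group. N4 at the other end also bears a methyl group and is drawn double-bonded to N9. In the alkyne `CCO[C:1]#[CH:8]`, C1 bears an ethoxy group through its oxygen, and C8 is the terminal carbon, with one hydrogen. The product as drawn is `CCO[C:1]1=[CH:8][N:4](C)[N:9](C)[N:3]1C(=O)C(F)(F)F`. As drawn, from left to right, this step is a 1,3-dipolar cycloaddition of an azimine to an alkyne.

Two bonds form: N4-C8 joins the end nitrogen with the methyl group to the terminal alkyne carbon, and N3-C1 joins the end nitrogen with the trifluoroacetyl group to the carbon that bears the ethoxy group. N4-N9 drops to a single bond. C8-C1 is drawn triple in the alkyne and double in the product. The formal charges on N3 and N9 are absent from the product, which is drawn neutral. In the product, C1, C8, N4, N9 and N3 make up a five-membered ring with three nitrogens in a row, and the ring's carbon-carbon double bond has the ethoxy group at C1, next to N3, and the hydrogen at C8, next to N4.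

Each barrier stands above the separated molecules; barriers are told in electronic energy, at B3LYP-D3(BJ)/def2-SVP; the structures are the gas-phase ones throughout, and a solvent model is laid on them in single-point calculations. For this step a barrier of 3.7 kcal/mol in the gas phase stands beside one of 9.2 kcal/mol in a conductor-like polarizable continuum model of acetonitrile: a change of +5.5 kcal/mol. Taking the 406 counted steps of the class together, the same change of medium shifts the barrier by +3.6 kcal/mol in the median, and by +1.4 kcal/mol to +5.9 kcal/mol in eight of ten; this step belongs to those counted and lies within that span. Turning to a further step of this class, to get the barrier in the conductor-like model of acetonitrile, add 3.6 kcal/mol to the one in the gas phase, plus or minus 2.3 kcal/mol, the farthest that the span runs from its median; the margin takes up the spread of the shift: how near a continuum model comes to a real solvent is another matter; more than half of the median shift is margin here (2.3 kcal/mol of 3.6 kcal/mol): the direction carries to a further step, the size much less so. Worked through for this step, 3.7 kcal/mol plus 3.6 kcal/mol equals 7.3 kcal/mol, beside 9.2 kcal/mol computed in the conductor-like model of acetonitrile; the gap, 1.9 kcal/mol, lies inside the margin; with nothing added the gap would be 5.5 kcal/mol. On the same geometries the more reliable ωB97M-V/def2-TZVP gives this step a gas-phase barrier of 11.6 kcal/mol.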